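`C[C:6](=[O:1])[N:3](C)[SiH2:2]C(F)F`

Start with the drawing, where N3 carries a methyl group and a silyl group and C6 carries a methyl group: `C[C:6](=[O:1])[N:3](C)[SiH2:2]C(F)F>>C/[C:6]([O:1][SiH2:2]C(F)F)=[N:3]\C`. The step drawn here, read from left to right, is a 1,3-shift of a silyl group from nitrogen to oxygen. The reactant is an acetamide whose nitrogen N3 is bonded to silicon. Si2 bears two hydrogens and a difluoromethyl group. O1 is bonded to C6 alone, by a double bond, and N3 sits on that same carbon, which carries no hydrogen. The Si2-N3 bond breaks and the Si2-O1 bond forms. C6-O1 drops to a single bond, and N3-C6 rises to a double bond. The product is a silyl imidate: O1 now bears C6 and Si2, and N3 bears its methyl group and no silicon. Counted from the reactant at its lowest located minimum: electronic energies, gas phase, geometries from B3LYP-D3(BJ)/def2-SVP throughout. 13.3 kcal/mol at B3LYP-D3(BJ)/def2-SVP, 12.8 kcal/mol at B3LYP-D3(BJ)/def2-TZVP: this step's barrier moves by -0.5 kcal/mol between the two. Among the 185 steps of its class computed alike the median move is -0.5 kcal/mol; between -0.9 kcal/mol and -0.2 kcal/mol lie eight of ten: this step lies inside that span. The barrier at B3LYP-D3(BJ)/def2-SVP with the class's median added came within 0.4 kcal/mol of the barrier at B3LYP-D3(BJ)/def2-TZVP in eight of ten or more of these steps: allow for as much on a next step of the class. On this step itself the barrier at B3LYP-D3(BJ)/def2-SVP lies 0.5 kcal/mol from the one at B3LYP-D3(BJ)/def2-TZVP; the median added brings it to 12.8 kcal/mol, 0.0 kcal/mol away: within the allowance. The 185 steps counted include this step.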